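Tutor, in the step `FC(F)[C:4]([CH:6]=[C:10]=[O:1])=[O:3].[CH:7]#[CH:9]>>FC(F)[c:4]1[cH:6][c:10](=[O:1])[cH:9][cH:7][o:3]1`, how far along its path does the saddle point lie, and where does that stand among steps of its kind?

The bonds to be made are O3-C7 and C10-C9, and those are the two to keep your eye on. No bond is drawn as breaking outright in this step: every other change is a change of bond order between atoms that stay joined. Let us name the molecules. On the left stands `FC(F)[C:4]([CH:6]=[C:10]=[O:1])=[O:3]`, and beside it `[CH:7]#[CH:9]`; on the right stands `FC(F)[c:4]1[cH:6][c:10](=[O:1])[cH:9][cH:7][o:3]1`. As drawn, from left to right, this step is a [4+2] cycloaddition of an alpha-oxoketene with an alkyne to a 4H-pyran-4-one.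

Take the alpha-oxoketene atom by atom. C4 is a ketone carbon: it carries O3 through a double bond, and it also carries the difluoromethyl group. C4 is joined to C6, a carbon with one hydrogen on it. C6 is doubly bound to C10, and C10 is doubly bound to O1, so C10 is the central carbon of the ketene unit, with two double bonds and no hydrogen. The chain O3, C4, C6, C10 is the four-atom part of the cycloaddition. The alkyne brings the two-atom part: C7 and C9, joined by a triple bond, each with one hydrogen and no other group.

Now join the ends. O3-C7 forms, and C10-C9 forms. The product holds one six-membered ring with one oxygen in it. Walk round it from O3: C4, C6, C10, C9, C7, and back to O3.

The drawn bonds of that ring can be checked one at a time. O3-C4 drops to a single bond. C4-C6 rises to a double bond. C6-C10 drops to a single bond. C7-C9 drops to a double bond. O1 stays on C10 outside the ring, as the oxygen of the ring carbonyl group, drawn with a double bond on both sides.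

What sits at the reacting atoms? C6 keeps its hydrogen and stands between C4 and C10. C7 and C9 keep one hydrogen each, and C7 is the ring carbon joined to O3. Of the reacting carbons, only C4 carries a group other than hydrogen or oxygen: the difluoromethyl group, which stands next to O3, the atom where O3-C7 forms.

Counted from the complex of the two partners, the energies are electronic, at B3LYP-D3(BJ)/def2-SVP in the gas phase; how far a bond has come is measured by the share made of its change in Wiberg bond order from end to end of the path. The barrier comes to 18.8 kcal/mol, the reaction energy to -58.7 kcal/mol. The saddle point in numbers: O3-C7 2.19 Å (bond order 0.19) and C10-C9 2.08 Å (bond order 0.33). The 244 steps of its class, computed alike, have a median of 24% for how far the two forming bonds have come at the saddle point, and eight of ten lie between 15% and 27%; here it is 24% on the mean: this step lies inside that span. Halved at the median of their reaction energies, -58.4 kcal/mol, these steps show a median of 23% at the saddle points of the more downhill half and of 25% in the other half: in this class the bonds have come less far at the saddle points of the more downhill steps; this step is of the more downhill half. Taken class by class, 154 classes computed alike: the classes' saddle points lie at a median of 26% in the third with the most downhill median reaction energies (-108.0 kcal/mol to -35.0 kcal/mol), 39% in the middle third, 51% in the third at the uphill end (-10.0 kcal/mol to +38.3 kcal/mol); this step's class, at -58.4 kcal/mol, belongs to the first third; for related steps textbooks know this direction, the more downhill the earlier the saddle point, as the Hammond postulate. Over the steps of this step's class the bond in O3-C7's place is the further along at the saddle point in 0 of every 100, the one in C10-C9's place in 67; in 33 the two are level or no call can be made; for this step no call can be made. On a next step of this step's class allow for 9 points to either side of the class's median: eight of ten or more of its steps lie within that; less far the more downhill that next step is.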